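What can be read off the drawings before any energy is asked for? In the hydroxy member, `C=[C:4]([C:9](C)=O)/[C:6](C)=[N:7]/O`, C4 carries the acetyl carbon C9 and a terminal methylene group, and it is joined to C6, which bears a methyl group and is doubly bonded to N7. The methyl member, `C=[C:4]([C:9](C)=O)/[C:6](C)=[N:7]/C`, has the same skeleton. The one change is the group on N7, an atom that takes on a bond in the step. C9-N7 forms and C9-C4 breaks. C6-C4 rises to a double bond, giving an allene, and C6-N7 drops to a single bond. The reacting atoms C4, C6, N7 and C9 form a ring of four atoms at the transition state.

What would one guess from this alone? The forecaster reasoned that N7 attacks the acetyl carbon with its lone pair, so that the barrier should depend on how available that pair is. It thought a methyl group would keep the pair ready to bond, while a hydroxy group was expected to pull electrons away at the bond-forming atom. It also argued that the amide of the methyl member should be the better stabilised product. The forecaster expected the methyl member to have the lower barrier, by a moderate margin.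

A convention is needed before any energy: what follows is electronic energy at ωB97M-V/def2-TZVP on geometries from B3LYP-D3(BJ)/def2-SVP in the gas phase wherever nothing else is named, with each barrier counted from the minimum at the reactant end of the path. On the order of the two barriers: the blind forecast that the methyl member would have the lower barrier holds: the barrier in electronic energy above the minimum at the reactant end of the path at ωB97M-V/def2-TZVP//B3LYP-D3(BJ)/def2-SVP in the gas phase for the hydroxy member, 57.7 kcal/mol, is higher than that for the methyl member, 45.7 kcal/mol. As for the distance between them, the barrier in electronic energy above the minimum at the reactant end of the path at ωB97M-V/def2-TZVP//B3LYP-D3(BJ)/def2-SVP in the gas phase of the hydroxy member lies 12.0 kcal/mol above that of the methyl member. The blind forecast of 4.0 kcal/mol for the gap by which the methyl member would lie below the other, both barriers taken in electronic energy above the minimum at the reactant end of the path at ωB97M-V/def2-TZVP//B3LYP-D3(BJ)/def2-SVP in the gas phase, came out 8.0 kcal/mol too small.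

What has to be known about each saddle point? A word on definitions comes next: the charges are IAO charges and the bond orders are of Wiberg's kind, in the IAO basis, at B3LYP-D3(BJ)/def2-SVP. The changed group stands on N7, and there the charge on N7 at the transition state of the hydroxy member, 0.07 e, is more positive than that at the transition state of the methyl member, -0.10 e. At the carbon that C9 leaves, the charge on C4 at the transition state of the methyl member, -0.16 e, is more negative than that at the transition state of the hydroxy member, -0.13 e. Beyond these two atoms, the two members are about the same in the mean share of their change in bond order that the two forming and breaking bonds have made, the charge on C9 and the synchronicity, all at the transition state. On the position along the path, the transition state is late in both members.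

Where does each step end? In the calculation, the reaction energy in electronic energy between the minima at the two ends of the path at ωB97M-V/def2-TZVP//B3LYP-D3(BJ)/def2-SVP in the gas phase for the hydroxy member, 15.7 kcal/mol, is higher than that for the methyl member, 5.1 kcal/mol.

How do the barriers look on the geometry's own footing? The hydroxy member has a barrier of 55.0 kcal/mol in electronic energy above the minimum at the reactant end of the path at B3LYP-D3(BJ)/def2-SVP in the gas phase for the hydroxy member. The methyl member has a barrier of 43.0 kcal/mol in electronic energy above the minimum at the reactant end of the path at B3LYP-D3(BJ)/def2-SVP in the gas phase for the methyl member.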